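The cyclopropyl member: `c1ccc([C:10]2=[CH:1][C:2](=[O:7])[C:6](=[O:5])[O:4]2)c(C2CC2)c1>>c1ccc([C:10]([CH:1]=[C:2]=[O:7])=[O:4])c(C2CC2)c1.[C-:6]#[O+:5]`

The 1,3-dioxolan-2-yl member: `c1ccc([C:10]2=[CH:1][C:2](=[O:7])[C:6](=[O:5])[O:4]2)c(C2OCCO2)c1>>c1ccc([C:10]([CH:1]=[C:2]=[O:7])=[O:4])c(C2OCCO2)c1.[C-:6]#[O+:5]`

One class holds both reactions shown: taken from left to right as drawn, either one is a loss of carbon monoxide from a furan-2,3-dione to an alpha-oxoketene.

One group separates the two reactions: the cyclopropyl member has a cyclopropyl group on its benzene ring, and at that same ring position the 1,3-dioxolan-2-yl member has a 1,3-dioxolan-2-yl group. The left-hand side of each reaction is one molecule, a benzene ring bearing a five-membered ring that holds one oxygen. The atoms of that five-membered ring are C10, C1, C2, C6 and O4; C10 is the one bonded to the benzene ring, C10 and C1 share a double bond, and C2 and C6 carry the carbonyl oxygens O7 and O5. The right-hand side is two molecules. One is carbon monoxide, made of C6 and O5. The other is an open chain on the benzene ring: C10 bears O4 as a ketone oxygen and is bonded to C1, and C2 is double-bonded to both C1 and O7. Two bonds break, O4-C6 and C6-C2, and the five-membered ring opens. O4-C10 rises to a double bond, C2-C1 rises to a double bond, C1-C10 drops to a single bond, and C6-O5 rises to a triple bond. On both sides of both reactions the changed group sits further off: it is attached to the benzene carbon neighbouring the one that bears C10.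

What is compared throughout is the reaction energy at B3LYP-D3(BJ)/def2-SVP in the gas phase; which member has the lower, that is the more negative, reaction energy is said only for differences above 1.0 kcal/mol; for both members the reaction energy is taken between the separate, relaxed molecules of the two sides, right-hand side less left-hand side; structures are not part of the comparison: reactants and products are those of B3LYP-D3(BJ)/def2-SVP, and so are the harmonic frequencies; a molecule's zero-point-corrected energy takes in, beside the electronic energy, the energy that its harmonic vibrations keep at absolute zero.

For the reaction energy in electronic energy the calculation returns 23.4 kcal/mol for the cyclopropyl member and 22.1 kcal/mol for the 1,3-dioxolan-2-yl member, so that the 1,3-dioxolan-2-yl member lies 1.3 kcal/mol lower.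

The cyclopropyl member has a reaction energy of 18.6 kcal/mol in the zero-point-corrected energy, the 1,3-dioxolan-2-yl member one of 17.6 kcal/mol; with a difference of 1.0 kcal/mol no lower member is named.

On paper, the 1,3-dioxolan-2-yl member's reaction forwards and the cyclopropyl member's backwards add up to an exchange, whose energy is the 1,3-dioxolan-2-yl member's reaction energy less the cyclopropyl member's.

The cyclopropyl member's reaction energy shifts by -4.8 kcal/mol between electronic energy and the zero-point-corrected energy; the 1,3-dioxolan-2-yl member's shifts by -4.5 kcal/mol; the difference reads -1.3 kcal/mol in electronic energy and -1.0 kcal/mol in the zero-point-corrected energy and so changes by 0.3 kcal/mol.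

The count for this class covers 341 pairs built from 235 reactions: the median shift of a reaction energy is 4.3 kcal/mol in size, the median change of a difference 0.1 kcal/mol; eight in ten differences change by 0.2 kcal/mol or less; for the 196 pairs that can be ranked in electronic energy, the ranking in the zero-point-corrected energy is the same in 193, reversed in none and too close to call in 3; that count includes this pair.

In the case of one more pair from this class, estimate the difference in the zero-point-corrected energy by the one in electronic energy; eight times out of ten the two lie within 0.2 kcal/mol; the lower member stays the lower in 193 of 196 pairs that can be ranked; the 0.1 kcal/mol of a difference compares with 4.3 kcal/mol for a reaction energy on its own: at least double; whether the harmonic treatment is right in itself, these counts do not say.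

In this pair the difference changes by 0.3 kcal/mol, outside the rule's 0.2 kcal/mol; in electronic energy the lower reaction energy belongs to the 1,3-dioxolan-2-yl member; in the zero-point-corrected energy the call is too close.

How often such an estimate holds was counted on some computed cases of the class; for further cases it may hold less often.

On the same geometries the more reliable ωB97M-V/def2-TZVP gives electronic reaction energies of +14.7 kcal/mol for the cyclopropyl member and +14.4 kcal/mol for the 1,3-dioxolan-2-yl member. By those values the two reaction energies are too close to rank.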